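Bonds to make and break, in `C/[C:1](N)=[CH:5]\[N:9]=[CH2:3]>>C[C:1]1(N)[CH2:3][N:9]=[CH:5]1`: C1-C3, C1-C5, C5-N9, C3-N9. In this step, as in every member of its class, a carbon-carbon bond forms, a carbon-nitrogen single bond becomes a double bond, a carbon-carbon double bond becomes a single bond and a carbon-nitrogen double bond becomes a single bond; the members are steps that start from one molecule, all from a public data set and recomputed here. The sorting looks at the changing bonds and at which of them share an atom, at nothing beyond in the molecule; the members hold up to 10 non-hydrogen atoms.

The reactant is one open-chain molecule, and its backbone runs C3, N9, C5, C1. C3 is a methylene end, with two hydrogens and a double bond to N9. N9 carries no hydrogen and has a single bond to C5. C5 bears one hydrogen and a double bond to C1. C1, at the other end of the backbone, carries a methyl group and an amino group.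

In the step, C1-C3 forms between the two ends of the chain. C1-C5 drops to a single bond, C5-N9 rises to a double bond, and C3-N9 drops to a single bond. The product is a four-membered ring made up of C1, C3, N9 and C5, with C5-N9 as its one double bond. C1 now bears C3, C5, the methyl group and the amino group. C3 is a ring methylene bonded to C1 and N9, and C5 bears one hydrogen, C1 and N9.

Both barriers count from the minimum at the reactant end of the path, at B3LYP-D3(BJ)/def2-SVP in the gas phase, with geometries and harmonic frequencies of that level; in this class one molecule passes through the saddle point. Zero-point energy is what a molecule's vibrations keep at absolute zero; a barrier takes in its change from starting point to saddle point. With zero-point energy the barrier of this step reads 35.5 kcal/mol, in electronic energy 36.3 kcal/mol: they differ by the correction, -0.8 kcal/mol. In the 190 steps counted for this class the median correction is -0.9 kcal/mol, four in five from -1.7 kcal/mol to -0.4 kcal/mol; this step's correction lies inside that range. To estimate a further step of this class, take 0.9 kcal/mol off its electronic barrier and expect to be within 0.8 kcal/mol, as for at least four in five counted steps. Here: 35.4 kcal/mol with the median correction, 35.5 kcal/mol by the calculation: 0.1 kcal/mol apart, inside the margin.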